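`c1ccc([C:7]2=[CH:8][CH2:13][CH2:12][CH:2]=[CH:9]2)nc1.[CH:11]#[CH:3]`

Start with what is attached. The hydrogens that react sit on C13 and C12, two neighbouring methylene carbons of a six-membered carbon ring: C13 bears H13 and a second hydrogen, C12 bears H12 and a second hydrogen. Next to C13 stands C8, double-bonded to C7; next to C12 stands C2, double-bonded to C9. C8, C2 and C9 bear one hydrogen each. C7 bears a pyridine ring, bonded through the carbon next to its nitrogen. The other molecule is ethyne: C11 and C3 are joined by a triple bond and bear one hydrogen each. As drawn: `c1ccc([C:7]2=[CH:8][CH2:13][CH2:12][CH:2]=[CH:9]2)nc1.[CH:11]#[CH:3]>>c1ccc(-[c:7]2[cH:9][cH:2][cH:12][cH:13][cH:8]2)nc1.[CH2:11]=[CH2:3]`. The step drawn here, read from left to right, is a transfer of two hydrogens from a cyclohexadiene to an alkyne, drawn as one step. C13-H13 breaks and H13-C11 forms. C12-H12 breaks and H12-C3 forms. C11-C3, triple in the drawing, is a double bond in the product ethene, where C11 and C3 each bear two hydrogens. In the carbon ring, C13-C12, C13-C8, C12-C2 and C9-C7 gain double-bond character, while C2-C9 and C7-C8 give up double-bond character. What is new on that side is a benzene ring, with the pyridine ring on C7, and C13 and C12 each bearing one hydrogen. Harmonic frequencies, geometries and energies all come from B3LYP-D3(BJ)/def2-SVP; ideal gases, 1 atm each, 298.15 K; both barriers are heights above the separated molecules; throughout this class two molecules meet at the saddle point. From electronic to Gibbs free energy a barrier adds three changes: zero-point energy, thermal enthalpy, and entropy times minus the temperature. The electronic barrier of this step, 22.5 kcal/mol, becomes 29.7 kcal/mol in free energy: the correction amounts to +7.2 kcal/mol. By itself the entropy term is +10.7 kcal/mol: two molecules that moved freely are one unit at the saddle point, and that motion is now vibration. 46 steps counted for the class: a median correction of +7.6 kcal/mol, four in five between +7.1 kcal/mol and +9.1 kcal/mol; this step's correction lies inside that range. Expect a further step's barrier in free energy to be its electronic barrier plus 7.6 kcal/mol, with a margin of 1.5 kcal/mol, as in at least four of five counted steps of the class. Applied here the rule yields 30.1 kcal/mol, the calculation 29.7 kcal/mol; that leaves 0.4 kcal/mol, which is inside the margin. B3LYP-D3(BJ)/def2-SVP puts this step's electronic barrier too low: on the same geometries ωB97M-V/def2-TZVP gives 33.6 kcal/mol.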